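Every bond stays in place across this step: the pyrimidine, the two fluorinated benzene rings and the methylated piperidine all keep their connections, and start and end carry the same drawing, `c1c(F)ccc(c1)-n1c(n(C(C)C)cc(c1=O)C(Nc1ccc(Oc2c3C[CH2:6][N:4]([C:1]([CH:5]4CCN(C[CH2:3]4)C)=[O:2])[CH2:7]c3ncn2)c(F)c1)=O)=O`. The moving part is C1-N4, which joins the carbonyl carbon to the ring nitrogen. The step is a rotation around the bond from carbon to nitrogen of a tertiary amide. On the nitrogen side we have C6 and C7, two methylenes of a six-membered ring fused to the pyrimidine; C7 is bonded to the pyrimidine itself, and C6 to a further methylene. On the carbon side we have C5, a ring carbon of the piperidine. Geometries and energies were obtained with the neural network potential OrbMol v2.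

The forecaster saw the structures, the kind of step and a remark on the starting form, and no number. It reasoned that turning C1-N4 broke the overlap between the nitrogen lone pair and the carbonyl, and that a dialkyl amide in the gas phase, with nothing around it to stabilise the polar form, paid a stiff price for that, though the lack of such stabilisation in fact lowers an amide's barrier rather than raising it. Two features took a little off the price: the branched C5 pressed on whichever ring methylene stood on its side, a strain that twisting relieved, and the electron-poor pyrimidine on C7 made N4 a slightly weaker donor. The six-membered ring, it judged, kept the groups on N4 pinned back, which added little cost at the transition state, where N4 pyramidalised. It took the two rotamers as almost equal, with the start marginally better, since the polarised hydrogens of C7 gained a little from facing O2. At the transition state it pictured the resonance gone and C1-N4 stretched to almost a single bond.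

Now we turn to the calculation. Which methylene faces the carbonyl oxygen at each end? In the starting form C7 stands on the side of O2, and in the final form C6 does. In the starting form the torsion angle O2-C1-N4-C6 is about 175°, at the top of the barrier 62°, in the final form about 10°. The torsion angle O2-C1-N4-C7 is about 0° in the starting form, -60° at the top of the barrier and about 165° in the final form. At the top of the barrier both groups on N4 lean toward O2, one on each face of the carbonyl plane.

What happens to the atoms around the carbonyl carbon and the ring nitrogen? In the starting form C1-N4 is 1.37 Å, at the top of the barrier 1.45 Å, in the final form 1.37 Å. In the starting form C1-O2 is 1.22 Å, at the top of the barrier 1.20 Å, in the final form 1.22 Å. The total of the bond angles around N4 is 360° in the starting form, about 330° at the top of the barrier and 355° in the final form. Only one of the two ways over the top was calculated. We also look at the piperidine on the carbon side. C1-C5 turns as well on the way: in the starting form the dihedral angle N4-C1-C5-C3 is about -60°, at the top of the barrier 62°, in the final form about 85°.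

We move on to the energy profile. Barriers start from the first minimum, as gas-phase electronic energy, except where stated. The path from the starting form crosses a 10.4 kcal/mol barrier in electronic energy. The path was traced from a single starting conformer. We then read a barrier of 14.6 kcal/mol in electronic energy for the way back from the profile. The step ends 4.2 kcal/mol below its start in electronic energy. With thermal terms added we get 10.0 kcal/mol as the free energy of activation at 298 K and one atmosphere (low modes after Grimme). In free energy at 298 K, end minus start is -4.0 kcal/mol. OrbMol v2 was built to copy ωB97M-V with def2-TZVPD.

We now hold the forecast against these numbers, item by item. The guess for the barrier in electronic energy, 16.0 kcal/mol, came out 5.6 kcal/mol too high. On end minus start in electronic energy the forecaster said 0.2 kcal/mol, which is 4.4 kcal/mol too high. The guess of 1.45 Å for the axis at the transition state met the computed value.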